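How high is the barrier when this pyrone and this alkyne react, and which bonds change between them?

Start with the groups that the drawing puts on and beside the reacting atoms: `O=c1o[cH:6][c:7](C(F)(F)F)[cH:3][cH:5]1.CO[C:1]#[C:4]C>>CO[C:1]1=[C:4](C)[C@@H:5]2C(=O)O[C@H:6]1[C:7](C(F)(F)F)=[CH:3]2`

As drawn, from left to right, this step is a Diels-Alder reaction of a 2-pyrone with an alkyne.

The pyrone `O=c1o[cH:6][c:7](C(F)(F)F)[cH:3][cH:5]1` is a six-membered ring. C6 is bonded to the ring oxygen and carries one hydrogen. C5 is bonded to the carbonyl carbon of the ring and also carries one hydrogen. C7, next to C6, bears the trifluoromethyl group, and C3, between C7 and C5, carries a hydrogen. The ring oxygen and the carbonyl carbon are bonded to each other and stand outside the list of reacting atoms.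

In the alkyne `CO[C:1]#[C:4]C`, C1 bears the methoxy group, C4 bears the methyl group, and C4-C1 is the triple bond.

Now the bonds. C5-C4 is a new bond, joining the methyl-bearing alkyne carbon to the ring carbon beside the carbonyl. C6-C1 is a new bond, joining the methoxy-bearing alkyne carbon to the ring carbon beside the ring oxygen. Two bonds form and none breaks. In the pyrone as drawn, C5-C3 and C7-C6 are the double bonds of the diene, with the single bond C3-C7 between them. C5-C3 drops to a single bond, C7-C6 drops to a single bond, and C3-C7 rises to a double bond. C4-C1, triple in the alkyne, is a double bond in the product.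

The product `CO[C:1]1=[C:4](C)[C@H:5]2[CH:3]=[C:7](C(F)(F)F)[C@@H:6]1OC2=O` holds a new six-membered carbon ring made of C1, C4, C5, C3, C7 and C6. The carbonyl carbon and the ring oxygen now form a bridge from C5 to C6, and each of these two atoms keeps one hydrogen.

Both barriers count from the separated molecules, at B3LYP-D3(BJ)/def2-SVP in the gas phase, with geometries and harmonic frequencies of that level; in this class two molecules meet at the saddle point.

Added here is the change in zero-point energy, the energy that a molecule's vibrations keep even at absolute zero.

In electronic energy 16.3 kcal/mol, with zero-point energy 17.0 kcal/mol: this reaction's correction comes to +0.7 kcal/mol.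

In the 157 reactions counted for this class the median correction is +0.7 kcal/mol, four in five from +0.5 kcal/mol to +1.0 kcal/mol.

For a further reaction of the class: its electronic barrier plus 0.7 kcal/mol, margin 0.3 kcal/mol: enough in at least four of five counted reactions.

Here: 16.3 kcal/mol plus 0.7 kcal/mol makes 17.0 kcal/mol, against 17.0 kcal/mol computed: 0.0 kcal/mol apart, inside the margin.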